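What changes in the step `C/[N:1]=[C:5](\C)[O:7][C:2](=O)O>>C[N:1]([C:2](=O)O)[C:5](C)=[O:7]`, and what barrier does the calculation give it?

The ring of atoms in which the bonds change has four members at the saddle point: N1, C5, O7 and C2, in that order. What changes in this step is this: a carbon-nitrogen bond forms, a carbon-oxygen bond breaks, a carbon-oxygen single bond becomes a double bond and a carbon-nitrogen double bond becomes a single bond; the class of this step holds steps that start from one molecule, taken from two public data sets and computed anew, that share one pattern of such changes with it. The class takes in which changing bonds share an atom and leaves out all else in a structure; in size the members go up to 9 non-hydrogen atoms.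

The reactant is a neutral open-chain molecule. N1 carries a methyl group and is doubly bonded to C5. C5 carries a second methyl group and is singly bonded to O7. O7 links C5 to C2, and C2 bears a doubly bonded oxygen and a hydroxyl group. In the drawing, N1 has no bond to C2; C5 and O7 stand between them. In the step, C2-O7 breaks and C2-N1 forms. C5-O7 rises to a double bond, and C5-N1 drops to a single bond. The product is a neutral molecule in which the new bond joins N1 to C2 and O7 is a carbonyl oxygen on C5. N1 now bears three carbon groups: the methyl group, the acetyl group built on C5 and the acid group built on C2.

Both barriers count from the minimum at the reactant end of the path, at B3LYP-D3(BJ)/def2-SVP in the gas phase, with geometries and harmonic frequencies of that level; in this class one molecule passes through the saddle point. A barrier with zero-point energy is the electronic barrier plus the change in the energy that vibrations retain at absolute zero. This step's barrier goes from 21.9 kcal/mol in electronic energy to 20.5 kcal/mol with zero-point energy: by -1.4 kcal/mol. Over 46 counted steps of the class: a median correction of -2.1 kcal/mol, -3.1 kcal/mol to -1.1 kcal/mol for four in five; this step's correction lies inside that range. An estimate for a further step of the class: its electronic barrier with 2.1 kcal/mol taken off, give or take 1.0 kcal/mol; at least four counted steps in five bear that out. Here: 19.8 kcal/mol with the median correction, 20.5 kcal/mol by the calculation: 0.7 kcal/mol apart, inside the margin.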